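`C1c2c([C@](CC1)(C(=O)NCC=C)[N:7](C(c1cnccc1)=O)[CH:3]1[CH2:2][CH2:5][CH2:4][CH2:1][CH2:6]1)ccc(OC)c2`

Begin with the fused pair of rings. A benzene ring carrying a methoxy group shares one edge with a saturated carbon ring, and together they make a tetralin frame. One carbon of the saturated ring, bonded directly to the benzene ring, is a fully substituted stereocentre. It holds two nitrogen-bearing arms. The first is a carboxamide whose nitrogen carries an allyl group. The second is N7, an amide nitrogen bonded to a carbonyl that leads on to a pyridine ring. N7 also reaches C3, and C3 belongs to a separate ring that shares no atom with the frame.

Here is the whole molecule, with that separate ring labelled: `C1c2c([C@](CC1)(C(=O)NCC=C)[N:7](C(c1cnccc1)=O)[CH:3]1[CH2:2][CH2:5][CH2:4][CH2:1][CH2:6]1)ccc(OC)c2`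

Follow the labels around from C3-C2-C5-C4-C1-C6, then take the bond C6-C3 to come home. The motion is a cyclohexane ring passing out of its chair. No bond forms or breaks along the way, and the start and end drawings are identical. C3 carries N7, while C2, C5, C4, C1 and C6 carry hydrogens alone. All the weight of the molecule therefore hangs from a single ring atom. Coordinates and energies come from a neural network potential, OrbMol v2. Now put your questions to the drawing, which leaves the shape open.

Which chair does the ring leave, the one with N7 axial or the one with N7 equatorial? The chair is the one in which N7 on C3 is equatorial. Where does the ring arrive? The ring starts as a chair and finishes as a twist-boat. How deep is the pucker at each of the three points? The ring's puckering amplitude goes from 0.60 Å in the chair to 0.62 Å at the saddle and to 0.81 Å in the twist-boat.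

What does the step cost you? The scale is gas-phase electronic energy, from the starting form, unless said otherwise. Leaving the chair takes a climb of 10.9 kcal/mol in electronic energy to the saddle point, and your second figure for the step is 11.0 kcal/mol as the free energy of activation at 298 K (low modes treated after Grimme). The path started from a single initial conformer.

And what about the arrival? The end lies 5.6 kcal/mol above the start in electronic energy. In free energy at 298 K the end lies at 5.6 kcal/mol against the start. The potential imitates ωB97M-V/def2-TZVPD. The twist-boat holds the ring behind 5.3 kcal/mol in electronic energy for the reverse step. This is the first leg of a ring inversion; the way on to the other chair was not computed.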